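Reading the drawing first, `CC(C)(C)[C@H]1C[C@H:2]2[N:7]=[N:5][C@@H:9]1[CH:4]=[N:1]2>>CC(C)(C)[C@H]1C[CH:2]=[N:1][CH:4]=[CH:9]1.[N:5]#[N:7]`: a tert-butyl group sits on the ring carbon bonded to C9, a methylene joins that carbon to C2, and C2 and C9 each carry one hydrogen. As drawn, from left to right, this step is a retro-Diels-Alder loss of dinitrogen from the bicyclic adduct of an azine and an alkene. The reactant is a bicycle with C2 and C9 as its bridgeheads and three two-atom bridges between them. One bridge is N7 and N5, joined by a double bond, with N7 on C2 and N5 on C9. The second is N1 and C4, also joined by a double bond, with N1 on C2 and C4 on C9. The third is the methylene and the carbon bearing the tert-butyl group. C9-N5 breaks and N7-C2 breaks, and N5 and N7 leave as dinitrogen, joined by a triple bond. The organic product is a six-membered ring: C2-N1 rises to a double bond, N1-C4 drops to a single bond, and C9-C4 rises to a double bond.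
Geometries from B3LYP-D3(BJ)/def2-SVP; on them electronic energies in the gas phase, barriers from the reactant at its lowest located minimum. 9.1 kcal/mol at B3LYP/def2-SVP, 9.3 kcal/mol at B3LYP-D3(BJ)/def2-SVP: this step's barrier moves by +0.2 kcal/mol between the two. Its class, 376 steps computed alike, has a median of +0.3 kcal/mol for that change, with eight of ten from +0.1 kcal/mol to +0.6 kcal/mol: this step lies inside that span. The class's median move is small, +0.3 kcal/mol, so it is the allowance that counts; what carries over to a next step computed alike is the barrier at B3LYP/def2-SVP plus the class's median, with an allowance of 0.3 kcal/mol, as an estimate of the barrier at B3LYP-D3(BJ)/def2-SVP: of the steps counted, eight of ten or more bear that out. Left as it stands, this step's 9.1 kcal/mol at B3LYP/def2-SVP lies 0.2 kcal/mol from its barrier at B3LYP-D3(BJ)/def2-SVP; the sum with the median, 9.4 kcal/mol, is 0.1 kcal/mol off, within the allowance. This step is one of the 376 steps counted.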